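`C[C-:1](C)[NH+:5]=[C:2](N)N.[CH4:3]`

The bonds to be made and broken, C1-C3, C2-H3 and C3-H3, are read from the labelled reaction `C[C-:1](C)[NH+:5]=[C:2](N)N.[CH4:3]>>C[C:1](C)([NH:5][CH:2](N)N)[CH3:3]`. The bonds that change in this step: a carbon-carbon bond forms, a carbon-hydrogen bond forms, a carbon-hydrogen bond breaks and a carbon-nitrogen double bond becomes a single bond; the members of its class, steps that start from two molecules, drawn from a public data set and recomputed here, share this pattern. Membership goes by the changing bonds and by which of them share an atom, not by what else the molecules bear; the largest member has 10 non-hydrogen atoms. One reactant, `C[C-:1](C)[NH+:5]=[C:2](N)N`, is a neutral molecule with two opposite formal charges on adjacent atoms. C1 bears two methyl groups and the formal negative charge, and it carries no hydrogen. Its third bond goes to N5, which bears one hydrogen and the formal positive charge. N5 is joined by a double bond to C2, and C2 bears two amino groups and no hydrogen. The atoms C1, N5 and C2 make up a chain of three, with C1 and C2 as its two ends. The other reactant is methane, `[CH4:3]`, whose carbon C3 bears four hydrogens, H3 among them. Methane is split across the chain: C3-H3 breaks, C1-C3 forms at one end and C2-H3 forms at the other. The product, `C[C:1](C)([CH3:3])[NH:5][CH:2](N)N`, carries no formal charge. In it C1 bears a third methyl group, the one built on C3, and C2 bears the former H3, while N5 stands between them with single bonds to both. Barriers from the separated molecules, in electronic energy, in the gas phase, on geometries optimised at B3LYP-D3(BJ)/def2-SVP. -2.1 kcal/mol: by so much this step's barrier moves from M06-2X/def2-TZVP, 27.9 kcal/mol, to ωB97M-V/def2-TZVP, 25.8 kcal/mol. Its class, 78 steps computed alike, has a median of -1.2 kcal/mol for that change, with eight of ten from -1.8 kcal/mol to -0.5 kcal/mol: this step lies under the lower end of that span. For a next step computed alike expect the barrier at ωB97M-V/def2-TZVP within 0.7 kcal/mol of its barrier at M06-2X/def2-TZVP plus the class's median: it held in eight of ten or more of these steps. This step's own barriers, 27.9 kcal/mol at M06-2X/def2-TZVP and 25.8 kcal/mol at ωB97M-V/def2-TZVP, differ by 2.1 kcal/mol; the class's median added gives a sum of 26.7 kcal/mol, 0.9 kcal/mol away: outside the allowance. This step is itself among the 78 steps counted.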